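`COC(=O)[N-:5]/[N+:4](C)=[N:8]/C.C/[CH:9]=[CH:6]\C>>COC(=O)[N:5]1[N:4](C)[N:8](C)[C@H:9](C)[C@@H:6]1C`

`C/[N:8]=[N+:4](\C)[N-:5]C.C/[CH:9]=[CH:6]\C>>C[N:8]1[N:4](C)[N:5](C)[C@H:6](C)[C@@H:9]1C`

Taken from left to right as drawn, the one reaction is a 1,3-dipolar cycloaddition of an azimine to an alkene and so is the other.

The one change from structure to structure sits on N5: the methoxycarbonyl member, drawn first, carries a methoxycarbonyl group there, and the methyl member, drawn second, carries a methyl group. On the left-hand side of each reaction stands an azimine, a chain of three nitrogens N8, N4 and N5, with a double bond between N8 and N4, a formal plus charge on N4 and a formal minus charge on N5. Beside it stands the same partner in both reactions, a cis alkene with a methyl group on each of C9 and C6. On the right-hand side stands a single molecule, a saturated five-membered ring of N5, N4, N8, C9 and C6, with no formal charges. Two bonds are new there: N8-C9 forms and N5-C6 forms. No bond is gone outright: N8-N4 drops to a single bond, and C9-C6 drops to a single bond. On the left-hand side the changed group sits on the charged chain end N5, an atom whose bonds change. On the right-hand side it sits on that same atom, now a ring nitrogen and one end of the new bond N5-C6.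

What is compared throughout is the electronic reaction energy at B3LYP-D3(BJ)/def2-SVP; which member has the lower, that is the more negative, reaction energy is said only for differences above 1.0 kcal/mol; the same structures, those optimised in the gas phase, are used in both media; a reaction energy is, for both members, the difference between the separate, relaxed molecules of the two sides, left-hand side subtracted from right-hand side.

The reaction energies in the gas phase are -40.7 kcal/mol (the methoxycarbonyl member) and -31.0 kcal/mol (the methyl member): the methoxycarbonyl member is lower in reaction energy by 9.7 kcal/mol.

Taken in a conductor-like polarizable continuum model of toluene, the reaction energy is -38.3 kcal/mol in the methoxycarbonyl member's case and -28.9 kcal/mol in the methyl member's; the methoxycarbonyl member's reaction energy is the lower of the two, by 9.4 kcal/mol.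

Subtracting the methoxycarbonyl member's reaction energy from the methyl member's gives the energy of a formal exchange: the methyl member's reaction forwards, the methoxycarbonyl member's backwards.

Putting the conductor-like model of toluene in place of the gas phase shifts the methoxycarbonyl member's reaction energy by +2.4 kcal/mol and the methyl member's by +2.1 kcal/mol; the difference reads +9.7 kcal/mol in the gas phase and +9.4 kcal/mol in the conductor-like model of toluene and so changes by 0.3 kcal/mol.

Within the class (289 counted pairs from 214 reactions), this change of medium shifts a reaction energy by 3.3 kcal/mol and the difference within a pair by 0.5 kcal/mol, median sizes; in eight pairs out of ten the difference changes by at most 0.9 kcal/mol; 224 pairs can be ranked in the gas phase, and in the conductor-like model of toluene the ranking is unchanged in 207, reversed in none and lost, as too close, in 17; this pair is part of that count.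

In the case of one more pair from this class, the difference in the conductor-like model of toluene can be put equal to the one in the gas phase, a rule that is off by 0.9 kcal/mol or less eight times out of ten; of the 224 ranked pairs the ranking survives in 207; the 0.5 kcal/mol of a difference compares with 3.3 kcal/mol for a reaction energy on its own: at least double; the 0.9 kcal/mol reflects how the differences scatter, not how accurate the continuum model is.

This pair: a change of 0.3 kcal/mol in the difference, within the 0.9 kcal/mol that covers eight pairs in ten; the methoxycarbonyl member stays the lower member, in the gas phase and in the conductor-like model of toluene.

How often such an estimate holds was counted on some computed cases of the class; for further cases it may hold less often.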